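Which of the two orientations in which the azide `CN=[N+]=[N-]` can add to the alkyne `CC#Cc1ccccc1Cl` has the lower barrier, and how do the two transition states compare?

Both paths start from the same two molecules, and both are the same kind of ring closure. Labelled, the azide is `C[N:7]=[N+:4]=[N-:8]` and the alkyne is `C[C:6]#[C:3]c1ccccc1Cl`. The azide is a chain of three nitrogens: N7 carries the methyl group, N4 stands in the middle and N8 is the free end. The alkyne has two carbons joined by a triple bond: C6 carries a methyl group and C3 carries the chlorophenyl ring, whose chlorine sits on the ring carbon next to the one bonded to C3. On both paths each end of the azide takes one alkyne carbon, N4 gets no new bond, and two new bonds form in the same step. Both products contain a five-membered ring of three nitrogens and two carbons, and both keep the two methyl groups and the chlorophenyl ring. C6-C3, drawn triple in the alkyne, is a ring bond in each product, and N7-N4 and N4-N8 are ring bonds there as well. At the transition state the reacting atoms form a ring of five atoms.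

The fork lies in which end meets which carbon. Path 1 is drawn `C[N:7]=[N+:4]=[N-:8].C[C:6]#[C:3]c1ccccc1Cl>>C[n:7]1[n:4][n:8][c:3](-c2ccccc2Cl)[c:6]1C`: N7-C6 and N8-C3 form, and in the product `C[c:6]1[c:3](-c2ccccc2Cl)[n:8][n:4][n:7]1C` the ring atom N7, with its methyl group, is bonded to C6, with its methyl group. Path 2 is drawn `C[N:7]=[N+:4]=[N-:8].C[C:6]#[C:3]c1ccccc1Cl>>C[n:7]1[n:4][n:8][c:6](C)[c:3]1-c1ccccc1Cl`: N7-C3 and N8-C6 form, and in the product `C[c:6]1[n:8][n:4][n:7](C)[c:3]1-c1ccccc1Cl` N7 is bonded to C3, the carbon with the chlorophenyl ring.

Three questions are open. How far have the new bonds come at each transition state? How high is each barrier? And how do the charges at the two transition states compare?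

The charges are IAO charges and the bond orders are of Wiberg's kind, in the IAO basis, at B3LYP-D3(BJ)/def2-SVP. Take path 1. N7-C6 has made 24% of its change in bond order at the transition state of path 1, and N8-C3 has made 20% of its change in bond order. Path 2 pairs the azide ends with the opposite carbons. N7-C3 has made 20% of its change in bond order at the transition state of path 2, and N8-C6 has made 24% of its change in bond order.

Now the heights of the two saddle points. Barriers are counted from the separated molecules; unless something else is named they are given in electronic energy, in the gas phase, at ωB97M-V/def2-TZVP//B3LYP-D3(BJ)/def2-SVP. Going from path 2 to path 1 raises the barrier in electronic energy above the separated molecules at ωB97M-V/def2-TZVP//B3LYP-D3(BJ)/def2-SVP in the gas phase by 1.6 kcal/mol, from 19.6 kcal/mol to 21.2 kcal/mol. Path 2 is favoured over path 1, of the paths computed.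

What separates the two transition states? Start with their position on each path. The transition state is early in both paths. As for the balance of the new bonds, N7-C6 and N8-C3 are about equally far along at the transition state of path 1, and at the transition state of path 2, N8-C6 and N7-C3 are about equally far along.

Next come the charges on the azide ends. For the end with the methyl group, the charge on N7 at the transition state of path 2, -0.20 e, and that at the transition state of path 1, -0.20 e, are about the same. For the free end, the charge on N8 at the transition state of path 1, -0.15 e, is more positive than that at the transition state of path 2, -0.18 e. The two alkyne carbons carry charge as well. On path 1 they show 0.01 e on C6 at the transition state of path 1 and -0.08 e on C3. On path 2 they show -0.05 e on C3 at the transition state of path 2 and -0.02 e on C6.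

Then the two products. The reaction energy in electronic energy between the separate, relaxed molecules of the two sides at ωB97M-V/def2-TZVP//B3LYP-D3(BJ)/def2-SVP in the gas phase on path 2, -73.8 kcal/mol, and that on path 1, -74.4 kcal/mol, are about the same.

One more pair of barriers remains. The barrier in electronic energy above the separated molecules at B3LYP-D3(BJ)/def2-SVP in the gas phase on path 2, 13.7 kcal/mol, is lower than that on path 1, 16.2 kcal/mol.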